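A forecaster who meets this step has the drawing in front of it: `F[C:6][F:9].CCC(=O)[C:5]#[C:4]c1ccccc1>>CCC(=O)[C:5]1=[C:4](c2ccccc2)[C@@:6]1(F)[F:9]`. That drawing, the bonds that change, the level of theory and the medium were all it saw; the energies, lengths and bond orders of the calculation stayed hidden from it. As drawn, from left to right, this step is an addition of a singlet carbene to an alkyne (a cyclopropene forms). Partner A is `F[C:6][F:9]`, which bears C6 and F9, and partner B is `CCC(=O)[C:5]#[C:4]c1ccccc1`, which bears C4 and C5. The drawing shows a phenyl ring on C4 and the carbonyl carbon of the ketone on C5, while C6 carries two fluorines. Two bonds form, C6-C5 and C6-C4. The product as drawn holds a three-membered ring with one double bond in it.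

The forecaster pictured partner A as a sluggish electrophile that would need a nucleophile to react with. It reasoned that the fluorine lone pairs would feed the empty orbital on C6. The forecaster also argued that the triple bond would hold its electrons tightly and that the ketone on C5 would pull electron density out of it. The phenyl ring on C4 might compensate in part by conjugation. The forecaster judged that the deactivation would outweigh this help and would push the barrier up.

For the two new bonds, the forecaster reasoned that attack at one alkyne carbon would leave partial positive charge on the other. Bonding to C5 should place that charge on C4, where the phenyl ring could delocalize it. Bonding to C4 would put it on C5 next to the carbonyl, which the forecaster judged unfavorable. C6 should therefore lean toward C5, and the forecaster expected C6-C5 to be clearly shorter than C6-C4. Both new bonds were expected to remain long relative to their final ring values, and the triple bond should be only slightly stretched, so the forecaster concluded that the transition state would be early.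

Now the calculation, where barriers are counted from the complex of the two partners; unless something else is named they are given in electronic energy with zero-point energy, in the gas phase, at ωB97M-V/def2-TZVP//B3LYP-D3(BJ)/def2-SVP. For the step from the complex to the saddle point it finds a barrier in electronic energy with zero-point energy above the complex of the two partners at ωB97M-V/def2-TZVP//B3LYP-D3(BJ)/def2-SVP in the gas phase that comes to 10.2 kcal/mol. The blind forecast of 17.0 kcal/mol for the barrier in electronic energy with zero-point energy above the complex of the two partners at ωB97M-V/def2-TZVP//B3LYP-D3(BJ)/def2-SVP in the gas phase lies 6.8 kcal/mol over the calculated value.

Two energy terms describe the saddle point itself. The electronic distortion energy of partner B at B3LYP-D3(BJ)/def2-SVP in the gas phase, 7.4 kcal/mol, is larger than that of partner A, 0.7 kcal/mol. Between the two distorted fragments the calculation has an electronic interaction energy of -6.8 kcal/mol between the two distorted partners at the transition state at B3LYP-D3(BJ)/def2-SVP in the gas phase. For the step as a whole there is a reaction energy in electronic energy with zero-point energy between the minima at the two ends of the path at ωB97M-V/def2-TZVP//B3LYP-D3(BJ)/def2-SVP in the gas phase that comes to -46.2 kcal/mol.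

The geometry comes next, beginning at the carbon that carries the ketone. The optimised structure has C6-C5 at 2.05 Å at the transition state, against C6-C5 at 1.45 Å at the product end of the path. The blind forecast of 2.15 Å for C6-C5 at the transition state is 0.10 Å longer than the calculated value and counts as a hit. On the phenyl side the computed path has C6-C4 at 2.57 Å, against C6-C4 at 1.46 Å at the product end of the path. The blind forecast of 2.55 Å for C6-C4 at the transition state is 0.02 Å shorter than the calculated value and counts as a hit.

The look of the saddle point calls for bond orders, and charges are IAO charges and bond orders are Wiberg bond orders in the IAO basis, at B3LYP-D3(BJ)/def2-SVP. The two new bonds show a bond order of 0.35 for C6-C5 at the transition state and a bond order of 0.22 for C6-C4. The alkyne bond C5-C4 carries a bond order of 2.37 for C5-C4. Expressed as progress, C6-C5 stands at 34% of its change in bond order, and C6-C4 stands at 21% of its change in bond order. The two forming bonds have made 28% of their change in bond order on average. The blind forecast that the transition state would be early holds: the transition state is early.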